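`C1CCN([C:7]([CH2:3][CH2:9][CH:6]=[CH2:1])=[CH2:2])C1`

The bond to be made is C1-C2 and the bond to be broken is C9-C3, both read from the labelled reaction `C1CCN([C:7]([CH2:3][CH2:9][CH:6]=[CH2:1])=[CH2:2])C1>>C1CCN([C:7](=[CH2:3])[CH2:2][CH2:1][CH:6]=[CH2:9])C1`. As drawn, from left to right, this step is a Cope rearrangement. The reactant is an open chain of six carbons, running C2, C7, C3, C9, C6, C1, with a double bond at each end: C7-C2 at one end and C1-C6 at the other. Between these double bonds stand two methylene carbons, C3 and C9, joined by the single bond C9-C3. C1 and C2 are methylene ends, each bearing two hydrogens, and C6 bears one hydrogen. C7 bears no hydrogen; its third substituent is the nitrogen of a pyrrolidine ring, a saturated ring of five atoms, one nitrogen and four carbons. That ring is drawn identically on both sides of the reaction, and neither side carries a formal charge. The two ends of the chain, C1 and C2, join in the new bond C1-C2, and C9-C3 breaks. C6-C9 rises to a double bond and C3-C7 rises to a double bond, while C1-C6 drops to a single bond and C7-C2 drops to a single bond. At the saddle point the reacting atoms form a ring of six atoms, in the shape of a boat. In the product, C7 keeps its nitrogen and now bears C3 as a doubly bonded methylene end, and C9 is the new methylene end on C6. Read with its labels removed, the product is the same structure as the reactant. Geometries from B3LYP-D3(BJ)/def2-SVP; on them electronic energies in the gas phase, barriers from the reactant at its lowest located minimum. +1.7 kcal/mol: by so much this step's barrier moves from M06-2X/def2-TZVP, 40.2 kcal/mol, to ωB97M-V/def2-TZVP, 41.9 kcal/mol. For that change the class's median is +2.2 kcal/mol over 506 steps computed alike; eight of ten lie between +1.8 kcal/mol and +2.8 kcal/mol; this step lies under the lower end of that span. Add the class's median to a barrier at M06-2X/def2-TZVP: in eight of ten or more of these steps the sum lay within 0.6 kcal/mol of the barrier at ωB97M-V/def2-TZVP; on a next step of the class allow for as much. For this step the sum is 42.4 kcal/mol and the barrier at ωB97M-V/def2-TZVP 41.9 kcal/mol: 0.5 kcal/mol apart, within the allowance.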